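`CC/[N:1]=[C:6](C)/[CH:2]=[C:4](/C)[O:8][C:9](C)=O>>CC[N:1](/[C:6](C)=[CH:2]\[C:4](C)=[O:8])[C:9](C)=O`

`COC/[N:1]=[C:6](C)/[CH:2]=[C:4](/C)[O:8][C:9](C)=O>>COC[N:1](/[C:6](C)=[CH:2]\[C:4](C)=[O:8])[C:9](C)=O`

As drawn, from left to right, either reaction is a 1,5-shift of an acyl group from oxygen to nitrogen.

The one change between the two structures sits on N1: the ethyl member has an ethyl group there, and the methoxymethyl member has a methoxymethyl group, with a methoxy oxygen on the carbon bound to N1. N1 is itself a reacting atom, the one that takes the new bond. Each reactant is an open chain with two working ends. At one end is an imine, with N1 double-bonded to C6. At the other is an enol acetate, with C4 double-bonded to C2 and bound to O8, which carries the acetyl group through its carbonyl carbon C9. C2 bears one hydrogen and joins the two ends, while C6 and C4 each bear a methyl group. In both reactions N1-C9 forms and O8-C9 breaks, so the acetyl group passes from O8 to N1. Along the chain, C6-C2 rises to a double bond, C4-O8 rises to a double bond, N1-C6 drops to a single bond and C2-C4 drops to a single bond. Each product is a ketone at C4, with O8 as its carbonyl oxygen. Its N1 is an amide nitrogen bound to three carbons: C9, C6 and the first carbon of the ethyl or methoxymethyl group.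

Gaps of 1.0 kcal/mol or less are left uncalled; each structure is optimised at B3LYP-D3(BJ)/def2-SVP, and the harmonic frequencies are computed on it at the same level; the level B3LYP-D3(BJ)/def2-SVP and the gas phase hold for every barrier here; for either member a barrier is the height above the reactant at its lowest located minimum; to get the zero-point-corrected energy, the harmonic vibrations' zero-point energy is added to the electronic energy.

In electronic energy, the ethyl member has a barrier of 5.4 kcal/mol and the methoxymethyl member one of 4.6 kcal/mol: the two lie 0.8 kcal/mol apart, too close to call.

In the zero-point-corrected energy the calculation gives 5.8 kcal/mol for the ethyl member and 4.6 kcal/mol for the methoxymethyl member, a gap of 1.2 kcal/mol with the methoxymethyl member as the lower.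

Going from electronic energy to the zero-point-corrected energy, the barrier of the ethyl member moves by +0.4 kcal/mol, that of the methoxymethyl member by 0.0 kcal/mol; the gap, the methoxymethyl member's barrier less the ethyl member's, goes from -0.8 kcal/mol to -1.2 kcal/mol: a move of 0.4 kcal/mol.

With 171 pairs of 150 reactions of this class counted, the median size of a barrier's move is 0.2 kcal/mol, that of a gap's move 0.1 kcal/mol; 0.3 kcal/mol or less holds for eight of ten gaps; of the 104 pairs whose gap is called in electronic energy, the order is kept in the zero-point-corrected energy by 100, turned round by none and too close to call for 4; the count holds this pair too.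

Turning to a further pair of the class, the gap in electronic energy stands for the gap in the zero-point-corrected energy, give or take 0.3 kcal/mol in eight cases of ten; a single barrier is another matter: its median move, 0.2 kcal/mol, is at least twice the gap's, 0.1 kcal/mol; none of these numbers says how accurate the harmonic treatment is.

Worked on this pair: a move of 0.4 kcal/mol, beyond the 0.3 kcal/mol that eight of ten keep; too close to call in electronic energy, the pair's order is called in the zero-point-corrected energy: the methoxymethyl member has the lower barrier.

How often such an estimate holds was counted on some computed cases of the class; for further cases it may hold less often.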